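`C[C:4]1=[C:7](F)[CH2:1][S:5](=O)(=O)[CH2:9]1`

Two bonds have to break: C1-S5 and C9-S5. No bond is made between atoms that were apart. The rest is a change of order. C1-C7 rises to a double bond. C4-C9 rises to a double bond. C7-C4 drops to a single bond.

I draw the reactant, `C[C:4]1=[C:7](F)[CH2:1][S:5](=O)(=O)[CH2:9]1`. It is a five-membered ring. S5 carries two oxygens and is bonded to the methylene carbons C1 and C9. C4 and C7, joined by a double bond, complete the ring. C4 bears the methyl group and C7 bears the fluorine. Take S5 out and the ring is gone. The carbons leave as the diene `C=C(C)C(=C)F`, and the sulfur leaves as `O=S=O`.

I have one saddle point to deal with. It and the minima on both sides were optimised at B3LYP-D3(BJ)/def2-SVP in the gas phase. Every other level is a single point on those geometries. So my questions are plain. How high is the saddle point? What does each of the other levels make of it? And how do the two sides of the reaction stand?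

I fix my convention now. Unless something else is named, an energy here is an electronic energy at B3LYP-D3(BJ)/def2-SVP in the gas phase, and a barrier is counted from the reactant at its lowest located minimum.

The calculation opens with a 20.0 kcal/mol barrier in electronic energy above the reactant at its lowest located minimum at B3LYP-D3(BJ)/def2-SVP in the gas phase. Now I strip the dispersion term away, and I have a 19.9 kcal/mol barrier in electronic energy above the reactant at its lowest located minimum at B3LYP/def2-SVP//B3LYP-D3(BJ)/def2-SVP in the gas phase. I move on to the remaining name on my list, and on those geometries I have a 28.5 kcal/mol barrier in electronic energy above the reactant at its lowest located minimum at ωB97X-D/def2-SVP//B3LYP-D3(BJ)/def2-SVP in the gas phase.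

Now the two sides, the ring against the diene plus the sulfur fragment. I take the levels in the same order. I start from a reaction energy in electronic energy between the separate, relaxed molecules of the two sides at B3LYP-D3(BJ)/def2-SVP in the gas phase that comes to 5.1 kcal/mol. Next I write down a reaction energy in electronic energy between the separate, relaxed molecules of the two sides at B3LYP/def2-SVP//B3LYP-D3(BJ)/def2-SVP in the gas phase that comes to -1.2 kcal/mol. The third entry is a reaction energy in electronic energy between the separate, relaxed molecules of the two sides at ωB97X-D/def2-SVP//B3LYP-D3(BJ)/def2-SVP in the gas phase that comes to 9.8 kcal/mol.

Back to the barrier, and to the shifts against the level of the geometry. What does the dispersion term do? At B3LYP-D3(BJ)/def2-SVP, in electronic energy, the D3(BJ) dispersion term moves the barrier, counted from the reactant at its lowest located minimum, by 0.1 kcal/mol, which counts as about the same. And the change to the last level? In electronic energy in the gas phase, the change from B3LYP-D3(BJ)/def2-SVP to ωB97X-D/def2-SVP//B3LYP-D3(BJ)/def2-SVP raises the barrier, counted from the reactant at its lowest located minimum, by 8.5 kcal/mol.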